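In `Fc1c(F)c(F)c([C:4]([CH:1]=[C:3]=[O:8])=[O:7])c(F)c1F.[CH:10]#[CH:2]>>Fc1c(F)c(F)c(-[c:4]2[cH:1][c:3](=[O:8])[cH:2][cH:10][o:7]2)c(F)c1F`, a pentafluorophenyl ring sits on C4, the carbonyl carbon that carries O7. Next to C4 stands C1, which bears one hydrogen and is joined to the ketene carbon C3, and C3 carries O8. The alkyne has a hydrogen on each of C10 and C2 and no other group. As drawn, O7-C10 forms and C3-C2 forms. C4-C1 rises to a double bond. O7-C4 drops to a single bond, C1-C3 drops to a single bond, and C2-C10 drops from a triple to a double bond. In the product, a six-membered ring holds one oxygen, and the pentafluorophenyl ring remains attached to it. As drawn, from left to right, this step is a [4+2] cycloaddition of an alpha-oxoketene with an alkyne to a 4H-pyran-4-one.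

How high is the barrier to this step, and how far does that number differ from level to level? What reaction energy goes with each level? The saddle point and the minima on both sides were optimised at B3LYP-D3(BJ)/def2-SVP in the gas phase, and every other level is a single point on those geometries. Unless something else is named, an energy here is an electronic energy at B3LYP-D3(BJ)/def2-SVP in the gas phase, and a barrier is counted from the separated molecules. The account begins with the geometry's own level, where the step has a barrier in electronic energy above the separated molecules at B3LYP-D3(BJ)/def2-SVP in the gas phase that comes to 14.0 kcal/mol. Between the two sides of the reaction lies a -64.6 kcal/mol reaction energy in electronic energy between the separate, relaxed molecules of the two sides at B3LYP-D3(BJ)/def2-SVP in the gas phase.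

The first of the other levels gives the step a barrier in electronic energy above the separated molecules at B3LYP/def2-SVP//B3LYP-D3(BJ)/def2-SVP in the gas phase that comes to 18.7 kcal/mol. Beside it stands a -59.8 kcal/mol reaction energy in electronic energy between the separate, relaxed molecules of the two sides at B3LYP/def2-SVP//B3LYP-D3(BJ)/def2-SVP in the gas phase. At B3LYP-D3(BJ)/def2-SVP, in electronic energy, the D3(BJ) dispersion term lowers the barrier, counted from the separated molecules, by 4.7 kcal/mol.

The next level changes the functional and retains the basis set used so far. Here, on those geometries, the calculation yields a barrier in electronic energy above the separated molecules at ωB97X-D/def2-SVP//B3LYP-D3(BJ)/def2-SVP in the gas phase that comes to 19.4 kcal/mol. For the reaction as a whole, the same geometries give a -66.0 kcal/mol reaction energy in electronic energy between the separate, relaxed molecules of the two sides at ωB97X-D/def2-SVP//B3LYP-D3(BJ)/def2-SVP in the gas phase. In electronic energy in the gas phase, the change from B3LYP-D3(BJ)/def2-SVP to ωB97X-D/def2-SVP//B3LYP-D3(BJ)/def2-SVP raises the barrier, counted from the separated molecules, by 5.4 kcal/mol.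

The following level changes the basis set and retains the functional of the one before it. This time the calculation arrives at a barrier in electronic energy above the separated molecules at ωB97X-D/6-311+G(d,p)//B3LYP-D3(BJ)/def2-SVP in the gas phase that comes to 21.5 kcal/mol. Alongside it comes a -58.5 kcal/mol reaction energy in electronic energy between the separate, relaxed molecules of the two sides at ωB97X-D/6-311+G(d,p)//B3LYP-D3(BJ)/def2-SVP in the gas phase. In electronic energy in the gas phase, the change from B3LYP-D3(BJ)/def2-SVP to ωB97X-D/6-311+G(d,p)//B3LYP-D3(BJ)/def2-SVP raises the barrier, counted from the separated molecules, by 7.5 kcal/mol.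

The last level differs from those before it in both functional and basis set. It brings a barrier in electronic energy above the separated molecules at ωB97M-V/def2-TZVP//B3LYP-D3(BJ)/def2-SVP in the gas phase that comes to 21.7 kcal/mol. The reaction as a whole carries a -57.7 kcal/mol reaction energy in electronic energy between the separate, relaxed molecules of the two sides at ωB97M-V/def2-TZVP//B3LYP-D3(BJ)/def2-SVP in the gas phase. In electronic energy in the gas phase, the change from B3LYP-D3(BJ)/def2-SVP to ωB97M-V/def2-TZVP//B3LYP-D3(BJ)/def2-SVP raises the barrier, counted from the separated molecules, by 7.7 kcal/mol.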